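Seeing the two structures, the forecaster thought of a four-membered ring closing between a cumulated pair of carbons and the double bond of a cyclic enol ether. The molecules are `O=[C:5]=[CH:4]Cl` and `[CH:2]1=[CH:8]OCCC1`, and the product is `O=[C:5]1[C@@H:4](Cl)[C@@H:8]2OCCC[C@H:2]12`. As drawn, C5-C2 forms and C4-C8 forms, while C4-C5 drops to a single bond and C2-C8 drops to a single bond.

Which ends would meet? The forecaster reasoned that the carbonyl oxygen draws electron density out of the cumulene, so that C5 should be the electrophilic site. It reasoned that the ring oxygen on C8 pushes density onto C2, so that C2 should be the nucleophilic end. The forecaster concluded that C5 and C2 would be close at the transition state, while C4 and C8 would remain a distant contact.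

How high a climb did that imply? The forecaster argued that the chlorine on C4 would steady negative charge growing there, and that the alkoxy oxygen would steady positive charge growing on C8. Both substituents were expected to cooperate toward a low barrier. The forecaster judged that the transition state should come early, since one of the two new bonds would still be weak there and the reaction should release much energy.

Now to the calculation, and to names for the two molecules: partner A is `O=[C:5]=[CH:4]Cl`, which bears C4 and C5, and partner B is `[CH:2]1=[CH:8]OCCC1`, which bears C2 and C8.

How close are C5 and C2 at the saddle point? The optimised structure has a C5-C2 distance of 1.79 Å at the transition state. The forecast of 1.95 Å for C5-C2 is 0.16 Å longer than the calculated value.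

What of the other contact? The same geometry shows a C4-C8 distance of 2.72 Å. For this separation, the forecast of 2.65 Å for C4-C8 is 0.07 Å shorter than the calculated value and counts as a hit. At the far end of the path both bonds are in place, with a C4-C8 distance of 1.55 Å at the product end of the path and a C5-C2 distance of 1.54 Å.

How far have the bonds come? A convention is needed here: by bond order is meant the Wiberg bond order in the IAO basis, by charge the IAO charge, at B3LYP-D3(BJ)/def2-SVP. In that measure, C5-C2 has made 61% of its change in bond order at the transition state, and C4-C8 has made 14% of its change in bond order. On average the two forming bonds stand at 38% of their change in bond order. On where the saddle point lies along the way, the blind forecast that the transition state would be early holds: the transition state is early.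

How does charge move between the molecules? In the computed structure partner B has given up 0.37 e of charge at the transition state. On C8 the analysis assigns a charge of 0.04 e on C8 at the reactant end of the path and a charge of 0.15 e on C8 at the transition state.

What does bending the two molecules into shape cost? Energies enter now: energies are given in electronic energy at ωB97X-D/def2-SVP//B3LYP-D3(BJ)/def2-SVP in the gas phase, unless something else is named, and a barrier is counted from the separated molecules. In the decomposition, the 26.2 kcal/mol of electronic energy to distort partner A, the 11.5 kcal/mol of electronic energy to distort partner B and the electronic interaction energy of -29.6 kcal/mol between them add up to the barrier of 8.1 kcal/mol in electronic energy above the separated molecules at B3LYP-D3(BJ)/def2-SVP in the gas phase.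

Where does the reaction end in energy? The ring closure comes with a reaction energy of -36.4 kcal/mol in electronic energy between the separate, relaxed molecules of the two sides at ωB97X-D/def2-SVP//B3LYP-D3(BJ)/def2-SVP in the gas phase.

What remains is the height of the climb itself. The saddle point stands at a barrier in electronic energy above the separated molecules at ωB97X-D/def2-SVP//B3LYP-D3(BJ)/def2-SVP in the gas phase that comes to 11.4 kcal/mol. The blind forecast of 8.0 kcal/mol for the barrier in electronic energy above the separated molecules at ωB97X-D/def2-SVP//B3LYP-D3(BJ)/def2-SVP in the gas phase lies 3.4 kcal/mol under the calculated value.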